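`C=C/[CH:6]=[N+:8](\C)[CH2-:4].CO[C:1]#[C:3]C>>C=C[C@H:6]1[N:8](C)[CH2:4][C:3](C)=[C:1]1OC`

`C/[N+:8]([CH2-:4])=[CH:6]\C.CO[C:1]#[C:3]C>>CO[C:1]1=[C:3](C)[CH2:4][N:8](C)[C@H:6]1C`

One class holds both reactions shown: taken from left to right as drawn, either one is a 1,3-dipolar cycloaddition of an azomethine ylide to an alkyne.

One change separates the two: the vinyl member carries a vinyl group on C6, the methyl member a methyl group there. On the left-hand side of each stand two molecules. One is the azomethine ylide: C6 is double-bonded to N8, which bears the formal positive charge and a methyl group, and N8 is bonded to the methylene carbon C4, which bears the formal negative charge. The other is the alkyne, with C1 and C3 joined by a triple bond, a methoxy group on C1 and a methyl group on C3. On the right-hand side of each stands one neutral molecule, with a five-membered ring of C1, C3, C4, N8 and C6. Two bonds form in both members: C6-C1 and C4-C3. C6-N8 drops to a single bond and C1-C3 drops to a double bond, and no pair of atoms comes apart. The formal charges on N8 and C4 are gone. The changed group sits directly on C6, an atom whose bonds change. On the left, C6 is the ylide end opposite C4; on the right, it is the ring carbon between N8 and C1.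

Right-hand side less left-hand side, taken between the separate, relaxed molecules of the two sides: that is either member's reaction energy; reactants and products keep their gas-phase structures, and the solvent model is applied to these in a single-point calculation; lower means more negative or less positive, and a lower member is named only where the two differ by more than 1.0 kcal/mol; the reaction energies compared are electronic ones, from the single level B3LYP-D3(BJ)/def2-SVP. Taken in the gas phase, the reaction energy is -83.6 kcal/mol in the vinyl member's case and -94.6 kcal/mol in the methyl member's; the two differ by 11.0 kcal/mol, with the methyl member the lower. In a conductor-like polarizable continuum model of acetonitrile, -79.0 kcal/mol is computed as the reaction energy of the vinyl member, -91.4 kcal/mol as that of the methyl member: a difference of 12.4 kcal/mol, and the methyl member lies lower. Run the methyl member's reaction forwards and the vinyl member's backwards, on paper: the energy of that exchange is the methyl member's reaction energy less the vinyl member's. The vinyl member's reaction energy shifts by +4.6 kcal/mol between the gas phase and the conductor-like model of acetonitrile; the methyl member's shifts by +3.2 kcal/mol; that takes the difference from -11.0 kcal/mol to -12.4 kcal/mol: a change of 1.4 kcal/mol. For 545 pairs from 374 reactions of the class, signs aside, the median is 4.2 kcal/mol for a reaction energy's shift and 0.8 kcal/mol for a difference's change, and 1.5 kcal/mol bounds the change in eight pairs out of ten; a lower member can be named in the gas phase in 468 pairs: in the conductor-like model of acetonitrile the same member is lower in 444, the other in none, and the call is too close in 24; this pair is part of that count. Given a further pair from this class, the difference in the conductor-like model of acetonitrile can be put equal to the one in the gas phase, a rule that is off by 1.5 kcal/mol or less eight times out of ten; the lower member stays the lower in 444 of 468 pairs that can be ranked; one reaction energy alone shifts by 4.2 kcal/mol in the median, at least double the 0.8 kcal/mol of a difference; whether the continuum model is right in itself, these counts do not say. In this pair the difference changes by 1.4 kcal/mol, within the rule's 1.5 kcal/mol; the ranking is the same both times: the methyl member lies lower in the gas phase and in the conductor-like model of acetonitrile.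

How often such an estimate holds was counted on some computed cases of the class; for further cases it may hold less often.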